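At the reactant end of the path stand two partners, the azide `N#CCN=[N+]=[N-]` and the alkyne `C#CCc1cc(F)cc(F)c1`. The step as drawn, with labels on the reacting atoms, is `N#CC[N:5]=[N+:8]=[N-:3].Fc1cc(F)cc(C[C:6]#[CH:2])c1>>N#CC[n:5]1[n:8][n:3][cH:2][c:6]1Cc1cc(F)cc(F)c1`. As drawn, from left to right, this step is a 1,3-dipolar cycloaddition of an azide to an alkyne.

In the azide the nitrogen chain runs N5, N8, N3. N5 carries a methylene group that ends in the cyano group, N8 bears the formal positive charge and N3 the formal negative charge. In the alkyne, C2 is the terminal carbon of the triple bond and bears its hydrogen, while C6 carries a methylene group joined to a phenyl ring with two fluorine atoms. Two bonds form: N5-C6 and N3-C2. N8-N3, drawn as a double bond, and C6-C2, drawn as a triple bond, are present at the reactant end and become links of the new ring. Both side chains stay as they are: the cyano group and the fluorine atoms take no part in the bonds that form.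

The product `N#CC[n:5]1[n:8][n:3][cH:2][c:6]1Cc1cc(F)cc(F)c1` holds a five-membered ring. The atoms of that ring are N5, N8, N3, C2 and C6, and the two side chains stand on the neighbouring ring atoms N5 and C6.

What the drawings leave open is the energy along the path and the place of its highest point. Energies are given in electronic energy at B3LYP-D3(BJ)/def2-SVP in the gas phase and a barrier is counted from the complex of the two partners, unless something else is named. Charges are IAO charges and bond orders are Wiberg bond orders in the IAO basis. The path runs in one stage.

Where does the transition state lie? 30% of the stretch of the path in which the bonds change lies before the transition state. At that place the atoms to watch are N5 and C6, and N3 and C2. Once 30% of the stretch of the path in which the bonds change lies behind, the electronic energy at B3LYP-D3(BJ)/def2-SVP in the gas phase has come to 18.2 kcal/mol above the complex of the two partners; N5-C6 measures 2.26 Å (bond order 0.24), N3-C2 measures 2.09 Å (0.34).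

How high is the barrier of the step? The calculation finds a barrier of 18.2 kcal/mol at B3LYP-D3(BJ)/def2-SVP in the gas phase, in electronic energy, above the complex of the two partners. Beside it stands a barrier of 23.5 kcal/mol at ωB97M-V/def2-TZVP//B3LYP-D3(BJ)/def2-SVP in the gas phase, in electronic energy, above the complex of the two partners.

How far have the two forming bonds come at the transition state? Early or late is judged here by the bond orders: on average the two forming bonds have come 22% of their way at the transition state (early under 40%, late over 60%), which makes it early; the place on the way, in per cent of the stretch, is a second measure.

The pairs N5 and C6, N3 and C2 are the ones to read again near the close of the stretch. Once 99% of the stretch of the path in which the bonds change lies behind, the electronic energy at B3LYP-D3(BJ)/def2-SVP in the gas phase has come to 55.2 kcal/mol below the complex of the two partners; N5-C6 measures 1.47 Å (bond order 1.15), N3-C2 measures 1.38 Å (1.29). The path goes on beyond the point at 99% of that stretch: the energy there is still 12.5 kcal/mol above the minimum at the product end of the path. The step as a whole has a reaction energy of -67.7 kcal/mol at B3LYP-D3(BJ)/def2-SVP in the gas phase, in electronic energy, between the minima at the two ends of the path.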